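The forecaster's first thought, on seeing the two structures, was that the vinyl group should shift from oxygen to nitrogen over the carbon that sits between them. Let us put the structures up and follow that thinking. The reactant is `C=[CH:7][O:9]/[C:2](C)=[N:1]/O` and the product is `C=[CH:7][N:1](O)[C:2](C)=[O:9]`. Reading them side by side, we see that C7-O9 breaks and C7-N1 forms. C2 is bonded to both N1 and O9 in the reactant and in the product alike. C2-N1 drops to a single bond, and C2-O9 rises to a double bond. The reacting atoms C7, O9, C2 and N1 make a ring of four atoms at the saddle point.

Now the reasoning toward numbers. The forecaster reasoned that a shift through so small a ring would be unfavourable both in its orbitals and in its geometry, so that the barrier should be large. It thought that something would ease this. The forecaster pictured the lone pair on nitrogen attacking the vinyl carbon in an addition-like manner, while the oxygen would depart as part of a growing carbonyl group. The forecaster argued that the hydroxyl group on nitrogen would weaken that attack a little, and that the methyl group would help the developing carbonyl group. The forecaster judged that the tight ring would leave both partial bonds stretched to a like degree. On the look of the saddle point its guess was therefore a central one, and the forming bond was expected to be the longer of the two partial bonds.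

We turn to the geometry that the calculation gives. At the saddle point we find 1.83 Å for C7-O9 and 1.89 Å for C7-N1 at the transition state. To say how much bonding sits in these contacts we need a convention: by bond order is meant the Wiberg bond order in the IAO basis, by charge the IAO charge, at B3LYP-D3(BJ)/def2-SVP on the data set's geometries. The calculation gives C7-O9 with a bond order of 0.49 at the transition state and C7-N1 with a bond order of 0.48. The two bonds of the backbone appear as C2-N1 with a bond order of 1.52 and C2-O9 with a bond order of 1.31. On how far each partial bond has come: C7-O9 stands at 52% of its change in bond order, and C7-N1 stands at 45% of its change in bond order. As one figure for both: on average the two forming and breaking bonds stand at 49% of their change in bond order. For the charges on the three atoms of the shift the calculation puts -0.12 e on N1 and -0.41 e on O9, with 0.07 e on C7.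

What remains is the height of the saddle point. A word on conventions before we write any energy on the board: energies are given in electronic energy at B3LYP-D3/TZVP in the gas phase, unless something else is named, and a barrier is counted from the reactant as the data set optimised it on its own. The energies are the RGD1 data set's own, at B3LYP-D3/TZVP; the set assigned the saddle point to this reaction with a trained classifier and reports no path followed from it at a DFT level; bond orders and charges are ours, at B3LYP-D3(BJ)/def2-SVP on the data set's geometries. The data set lists this step in the opposite direction: the side told here as the reactant is the one that it lists as the product, and the barrier told here is counted from the data set's own energies of the saddle point and of that side. For the shift of the vinyl group the calculation gives a barrier of 49.2 kcal/mol in electronic energy at B3LYP-D3/TZVP in the gas phase (above the reactant as the data set optimised it on its own). Between the two sides it gives a reaction energy of -16.6 kcal/mol in electronic energy at B3LYP-D3/TZVP in the gas phase (between the molecules of the two sides, each as the data set optimised it on its own). For the back reaction it gives a reverse barrier of 65.7 kcal/mol in electronic energy at B3LYP-D3/TZVP in the gas phase (above the product as the data set optimised it on its own).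

Now we go through the items one at a time. On the character of the saddle point: the blind forecast that the transition state would be central holds: the transition state is central. On the breaking bond: the blind forecast of 1.88 Å for C7-O9 at the transition state was 0.05 Å too long, which counts as a hit. On the forming bond: the forecast of 2.00 Å for C7-N1 was 0.11 Å too long, which counts as a hit. On the height: the blind forecast of 42.0 kcal/mol for the barrier in electronic energy at B3LYP-D3/TZVP in the gas phase (above the reactant as the data set optimised it on its own) was 7.2 kcal/mol too low.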